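`CCN1[CH2:8][CH:6]=[CH:2][CH2:4]1`

The ring nitrogen, bearing an ethyl group, stands next to both reacting carbons, C8 and C4, in `CCN1[CH2:8][CH:6]=[CH:2][CH2:4]1>>CCn1[cH:8][cH:6][cH:2][cH:4]1.[H][H]`. As drawn, from left to right, this step is a loss of dihydrogen from a five-membered ring (a 1,4-elimination across the ring). On the left stands one molecule, `CCN1[CH2:8][CH:6]=[CH:2][CH2:4]1`, a dihydropyrrole whose one carbon-carbon double bond joins C6 and C2. On the right stand two molecules: the ethyl-substituted pyrrole `CCn1[cH:8][cH:6][cH:2][cH:4]1` and dihydrogen, `[H][H]`. Both reacting carbons are methylene carbons in the reactant, and each is attached to the alkene unit: C8 through C8-C6 and C4 through C2-C4. Of the two hydrogens on each methylene carbon, one is lost: H8-C8 breaks and C4-H4 breaks. H8-H4 forms, a new bond between hydrogens drawn on two different carbons, and it makes up the dihydrogen molecule. Written with alternating bonds, the product ring shows the change in the carbon skeleton: C8-C6 rises to a double bond, C2-C4 rises to a double bond, and C6-C2 drops to a single bond. Each reaction energy is the difference between the separate, relaxed molecules of the two sides: what the product side has, less what the reactant side has; geometries, harmonic frequencies and energies are all computed at B3LYP-D3(BJ)/def2-SVP in the gas phase; the class is one in which one molecule becomes two; each species counts as an ideal gas at 1 atm, 298.15 K. In electronic energy the reaction energy is 2.8 kcal/mol, in free energy -11.8 kcal/mol: this step's correction comes to -14.6 kcal/mol. By itself the entropy term is -9.0 kcal/mol: each of the two products has translation and rotation of its own, where the one reactant had a single share; beside the entropy term stands -5.6 kcal/mol of zero-point energy and thermal enthalpy. Taking every class together, over 8,144 computed steps in which one molecule becomes two, none larger than 24 non-hydrogen atoms, around a median of -15.1 kcal/mol, four in five of the corrections lie from -17.1 kcal/mol to -13.3 kcal/mol; a step of an unknown class can go by this: take 15.1 kcal/mol off its electronic reaction energy, give or take 2.0 kcal/mol. That margin comes from the steps counted, most of which lose a small molecule, and does not hold for every class: many steps that split a molecule take off about 18 kcal/mol. For the 210 steps counted in this class alone the correction has a median of -14.7 kcal/mol and spans -15.8 kcal/mol to -14.0 kcal/mol in four cases of five; this step lies inside that range. On a further step of the class the estimate of the reaction energy in free energy is its electronic reaction energy less 14.7 kcal/mol, give or take 1.1 kcal/mol, as far as that range reaches from the median; such a margin covers the correction alone and says nothing of how accurate either reaction energy is. Worked on this step, the rule by the count of molecules gives -12.3 kcal/mol; computed: -11.8 kcal/mol; 0.5 kcal/mol apart, inside the count's margin of 2.0 kcal/mol. By the class's median, 2.8 kcal/mol less 14.7 kcal/mol, the estimate for this step is -11.9 kcal/mol: a gap of 0.1 kcal/mol to the computed -11.8 kcal/mol, inside the class's margin of 1.1 kcal/mol; of the two the class's rule lands nearer.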